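Next to the reacting atoms of `C/[CH:5]=[CH:2]\N[NH:1][CH:6]=O>>C[CH:5]([CH:6]=O)[CH:2]1N[NH:1]1` stand a methyl group on C5 and one unlabelled nitrogen, bonded to both C2 and N1; C6 is the carbon of a formyl group on N1.

The steps of one class all share one pattern of changing bonds between the same elements; in this step a carbon-carbon bond forms, a carbon-nitrogen bond forms, a carbon-nitrogen bond breaks and a carbon-carbon double bond becomes a single bond; the members are steps that start from one molecule, taken from two public data sets and computed anew.

The class takes in which changing bonds share an atom and leaves out all else in a structure; in size the members go up to 10 non-hydrogen atoms.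

What is the starting molecule? The reactant is an open chain: a hydrazine with a propenyl group on one nitrogen and a formyl group on the other. C5 and C2 are the two carbons of its double bond, and C2 is the end joined to nitrogen.

Which bonds change? N1-C6 breaks and C6-C5 forms, so the formyl group passes from N1 to C5. N1-C2 forms, and C2-C5 drops to a single bond.

Which ring do the reacting atoms make on the way across? At the saddle point C5, C2, N1 and C6 form a ring of four atoms.

What is new in the product? It is a diaziridine: a three-membered ring of C2, N1 and the unlabelled nitrogen, with a side chain on C2. C5 now bears the formyl group beside its methyl group, and C2 bears both ring nitrogens.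

Geometries from B3LYP-D3(BJ)/def2-SVP; on them electronic energies in the gas phase, barriers from the minimum at the reactant end of the path.

76.1 kcal/mol at B3LYP/def2-SVP, 74.5 kcal/mol at B3LYP-D3(BJ)/def2-SVP: this step's barrier moves by -1.6 kcal/mol between the two.

Of its class 182 steps are computed alike: for them that move has a median of -0.7 kcal/mol, and eight of ten lie between -1.8 kcal/mol and +0.2 kcal/mol: this step lies inside that span.

Here the allowance outweighs the class's median move, -0.7 kcal/mol; take the barrier at B3LYP/def2-SVP of a next step computed alike and add the median of its class; the barrier at B3LYP-D3(BJ)/def2-SVP should lie within 1.1 kcal/mol of that: of the steps counted, eight of ten or more bear that out.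

If nothing is added, this step's barrier at B3LYP/def2-SVP is 1.6 kcal/mol off the one at B3LYP-D3(BJ)/def2-SVP; once the median is added the distance is 0.9 kcal/mol (the sum: 75.4 kcal/mol): within the allowance.

This step is itself among the 182 steps counted.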